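Start with the groups that sit on and next to the reacting atoms, as drawn in `FC(F)[C:2]#[N+:6][S-:9].CO[C:5]1=[CH:4]CCC1=O>>CO[C@:5]12C(=O)CC[C@H:4]1[S:9][N:6]=[C:2]2C(F)F`. What do you see in the molecule on the left? You see a chain of three atoms, C2, N6 and S9. C2 is triply bonded to N6, N6 bears a formal plus charge, and S9 bears a formal minus charge and is bonded to N6 alone. C2 carries a difluoromethyl group, the one substituent on that chain.

What about the molecule on the right? Its ring has five atoms and one carbon-carbon double bond, C5-C4. C5 carries a methoxy group and is joined to the carbonyl carbon of the ring. C4 carries one hydrogen and is joined to a ring methylene. So the two ends of that double bond are different, and you can ask which end meets which atom of the chain.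

The product answers that by its connectivity: `CO[C@:5]12C(=O)CC[C@H:4]1[S:9][N:6]=[C:2]2C(F)F`. Here C2 is bonded to C5, and S9 is bonded to C4. So C2-C5 and S9-C4 are the two new bonds, and no bond breaks. Now count around the new ring: C2, N6, S9, C4 and C5 make five atoms, and this ring shares C5-C4 with the old one. The formal charges are gone from the drawing. C5 now carries four carbon or oxygen neighbours: the methoxy oxygen, the carbonyl carbon, C4 and C2. C4 carries its hydrogen, S9, C5 and the ring methylene. The difluoromethyl group stays on C2, which is doubly bonded to N6.

How high is the barrier to this step?

Energies are electronic, at B3LYP-D3(BJ)/def2-SVP; the barrier is counted from the complex of the two partners; each number in a solvent rests on single points at the gas-phase geometries and is set against the gas phase; 0.5 kcal/mol or less counts as about the same. For this step the calculation finds a barrier of 13.9 kcal/mol in the gas phase. For acetonitrile, the conductor-like model lowers the barrier by 0.6 kcal/mol; SMD lowers it by 0.1 kcal/mol: the second counts as about the same as in the gas phase. For toluene, the conductor-like model lowers the barrier by 0.4 kcal/mol; SMD raises it by 0.6 kcal/mol: the first counts as about the same as in the gas phase. Between the two solvents in the conductor-like model the barrier differs by 0.2 kcal/mol, which counts as about the same. Charges are IAO charges. The labelled atoms are C2, N6 and S9 of the chain and C5 and C4 of the ring double bond: C2-C5 and S9-C4 form at them, C2-N6 goes from triple to double as drawn, and C5-C4 drops to a single bond. The labelled atoms bear 0.11 e more charge, whatever its sign, at the transition state than at the reactant end of the path. Take 100 steps computed alike whose labelled atoms bear over 0.10 e more charge, signs aside, at the transition state: acetonitrile in the conductor-like model lowers the barrier in 64 of them, leaves it about the same in 21 and raises it in 15; this step is among the 64 with the lower barrier; in SMD acetonitrile leaves this step's barrier about the same.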